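Each member pairs the same lactone `[CH2:9]=[C:2]1CCOC1=O` with a diene: the methyl member has the diene `[CH2:5]=[CH:6][C:3](=[CH2:4])C`, and the fluoro member has the diene `[CH2:5]=[CH:6][C:3](=[CH2:4])F`. The varied group stands on C3, an inner carbon of the diene, bonded to C4 and C6; C6 is bonded in turn to C5. On the lactone, C2 is the ring carbon beside the carbonyl group, and C9 is the methylene end of its alkene. Two bonds form, C5-C9 and C4-C2, and C3-C6 rises to a double bond, while C3-C4, C5-C6 and C2-C9 drop to single bonds. The group thus stands on an atom that forms no new bond, right next to C4, which does.

From the structures one would expect the group on C3 to act through the electronic demand of the diene toward the lactone alkene. The forecaster reasoned that methyl would be a mild donor and would raise the occupied level of the diene. Fluorine should pull electron density out of the diene framework and act as only a weak pi donor, and that should slow this pairing. The forecaster judged that an internal position would keep the effect limited, and it expected the lower barrier for the methyl member.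

Energies are given in electronic energy at ωB97M-V/def2-TZVP//B3LYP-D3(BJ)/def2-SVP in the gas phase, unless something else is named, and a barrier is counted from the separated molecules. For the order of the two barriers, the blind forecast that the methyl member would have the lower barrier holds: the barrier in electronic energy above the separated molecules at ωB97M-V/def2-TZVP//B3LYP-D3(BJ)/def2-SVP in the gas phase for the methyl member, 18.0 kcal/mol, is lower than that for the fluoro member, 20.0 kcal/mol. The blind forecast of 1.5 kcal/mol for the gap by which the methyl member would lie below the other, both barriers taken in electronic energy above the separated molecules at ωB97M-V/def2-TZVP//B3LYP-D3(BJ)/def2-SVP in the gas phase, came out 0.5 kcal/mol too small, which counts as a hit. Set side by side, the barrier in electronic energy above the separated molecules at ωB97M-V/def2-TZVP//B3LYP-D3(BJ)/def2-SVP in the gas phase of the fluoro member lies 2.0 kcal/mol above that of the methyl member.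

Each transition state is endo, with six reacting atoms in its ring. C4 stands next to the varied group, and C4-C2 is the bond to ask about, with C5-C9 at the other end of the diene. In the optimised structures, C5-C9 at the transition state of the methyl member, 2.09 Å, is shorter than C4-C2, 2.50 Å, and C5-C9 at the transition state of the fluoro member, 2.08 Å, is shorter than C4-C2, 2.50 Å. The bond orders are of Wiberg's kind, in the IAO basis, at B3LYP-D3(BJ)/def2-SVP. At the transition state of the methyl member, C5-C9 is further along than C4-C2, and C5-C9 is further along than C4-C2 at the transition state of the fluoro member. The transition state is early in both members. Across the pair, the two members are about the same in the C5-C9 distance, the C4-C2 distance, the mean share of their change in bond order that the two forming bonds have made and the synchronicity, all at the transition state. At the end of the step, the reaction energy in electronic energy between the separate, relaxed molecules of the two sides at ωB97M-V/def2-TZVP//B3LYP-D3(BJ)/def2-SVP in the gas phase for the methyl member, -48.5 kcal/mol, and that for the fluoro member, -48.1 kcal/mol, are about the same. For the level of the geometries, the barrier in electronic energy above the separated molecules at B3LYP-D3(BJ)/def2-SVP in the gas phase for the fluoro member, 13.0 kcal/mol, is higher than that for the methyl member, 10.4 kcal/mol.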